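The bonds to be made and broken are read off the labelled reaction `CCO[C@H:9]1[C:1](=O)[CH:7]=[C:2]1Cl>>CCO/[CH:9]=[C:2](\Cl)[CH:7]=[C:1]=O`. One bond breaks: C1-C9, the ring bond between the carbonyl carbon C1 and C9. No bond forms between atoms that were apart, so the remaining changes are changes of order along one carbon skeleton. C1-C7 rises to a double bond. C2-C9 rises to a double bond. C7-C2 drops to a single bond. Four bonds therefore change in this step, and C9, C2, C7 and C1 are the four carbons of the ring on the left and the four carbons of the chain on the right.

The reactant `CCO[C@H:9]1[C:1](=O)[CH:7]=[C:2]1Cl` is a cyclobutenone: its four-membered ring holds the ketone carbon C1, the alkene carbons C7 and C2, and the saturated carbon C9. C9 carries the ethoxy group and one hydrogen and is a stereocentre; C2 carries the chlorine; C7 carries one hydrogen. Each substituent stays on its atom as drawn, and the formula stays the same: the step is an isomerisation. In electron-pair bookkeeping, the pair of C1-C9 moves in between C9 and C2, and the second pair of the double bond C7-C2 moves in between C7 and C1.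

The product `CCO/[CH:9]=[C:2](\Cl)[CH:7]=[C:1]=O` is a ketene: C1 stands doubly bonded to both C7 and oxygen, and C2-C9 is the double bond of a chlorinated enol ether. The stereocentre at C9 is gone, and the drawn double bond has a defined geometry, with the ethoxy group and the chlorine cis across C2-C9. The remaining question is the height of the saddle point between these two structures.

Each number in a solvent rests on single points at the gas-phase geometries, in electronic energy at B3LYP-D3(BJ)/def2-SVP, and is set against the gas phase; the barrier is counted from the minimum at the reactant end of the path; up to 0.5 kcal/mol counts as about the same. In the calculation, the ring opening has a barrier of 19.6 kcal/mol in the gas phase. With the conductor-like model, acetonitrile raises the barrier by 0.8 kcal/mol; toluene raises it by 0.4 kcal/mol: the second counts as about the same as in the gas phase. With SMD, acetonitrile raises the barrier by 1.2 kcal/mol; toluene raises it by 0.9 kcal/mol. For each solvent the two continuum models, the conductor-like one and SMD, give barriers within 0.5 kcal/mol of each other. Charges are IAO charges. The labelled atoms are the carbons C1, C2, C7 and C9 of the ring as drawn; C1-C9 breaks, C1-C7 and C2-C9 rise to double bonds, and C7-C2 drops to a single bond. Signs aside, the labelled atoms bear about as much charge at the transition state as at the reactant end of the path. Of every 100 steps computed alike whose labelled atoms bear about as much charge, signs aside, at the transition state, acetonitrile in the conductor-like model lowers the barrier in 51, leaves it about the same in 33 and raises it in 16: this step is one of the 16 with the higher barrier; in SMD acetonitrile raises this step's barrier.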